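Which bonds change, and between which atoms, in the reaction `CC(=O)[CH:6]=[N+:2]=[N-:8].C/[CH:4]=[CH:9]/CO>>CC(=O)[C@@H:6]1[N:2]=[N:8][C@@H:9](CO)[C@@H:4]1C`?

The ring of reacting atoms at the saddle point has five members: C6, N2, N8, C9 and C4. As drawn, from left to right, this step is a 1,3-dipolar cycloaddition of a diazo compound to an alkene.

The diazo partner is a ketone with its diazo carbon next to the carbonyl group. C6 carries one hydrogen and the acetyl group, and a double bond joins it to N2. N2 stands in the middle of the chain C6, N2, N8 and bears the formal positive charge; N8 is the terminal atom and bears the formal negative charge. The alkene partner is a chain of four carbons with an alcohol at one end. Its double bond joins C4 and C9, and it is drawn trans. C4 carries one hydrogen and the methyl group; C9 carries one hydrogen and the hydroxymethyl group. The hydroxyl oxygen sits on the methylene carbon of that group, and the carbonyl oxygen belongs to the acetyl group on C6; neither oxygen is a site of bond change as drawn.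

Two bonds form: C6-C4 joins the diazo carbon to the alkene carbon with the methyl group, and N8-C9 joins the terminal nitrogen to the alkene carbon with the hydroxymethyl group. C6-N2 drops to a single bond, and C4-C9 drops to a single bond. N2-N8 is drawn as a double bond on both sides of the arrow, and the formal charges on N2 and N8 are absent from the product. New in the product is a ring that holds this nitrogen-nitrogen double bond: C6 now bears the acetyl group, one hydrogen, N2 and C4; C9 bears the hydroxymethyl group, one hydrogen, N8 and C4; C4 bears the methyl group, one hydrogen, C6 and C9. All three carbons are drawn with a defined configuration.

Counted from the separated molecules; in this class two molecules meet at the saddle point; all at B3LYP-D3(BJ)/def2-SVP, geometries and harmonic frequencies too, as ideal gases at 298.15 K and 1 atm each. The Gibbs free energy of activation is the electronic barrier plus the changes in zero-point energy and thermal enthalpy, plus the entropy term, which is minus the temperature times the change in entropy. This reaction's barrier: 15.7 kcal/mol in electronic energy, 30.2 kcal/mol in free energy; the correction is +14.5 kcal/mol. The entropy term alone comes to +13.7 kcal/mol: at the saddle point two molecules move as one unit, and free motion has turned into vibration. 641 reactions counted for the class: a median correction of +14.4 kcal/mol, four in five between +13.4 kcal/mol and +15.5 kcal/mol; here it lies inside that range. Among these reactions a correction of +14.4 kcal/mol brought the electronic barrier to the one in free energy, within a margin of 1.1 kcal/mol, in at least four cases in five. 15.7 kcal/mol plus 14.4 kcal/mol makes 30.1 kcal/mol; computed: 30.2 kcal/mol; the gap, 0.1 kcal/mol, lies inside the margin.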